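`C([OH:1])[CH2:8][CH:5]=[O:7]`

The reacting atoms O1, H1, O7, C5, H8 and C8 form a ring of six atoms at the transition state. The reactant is `O=CCCO`, written with labels as `C([OH:1])[CH2:8][CH:5]=[O:7]`: a chain that carries a hydroxyl group, O1 with H1, at one end and an aldehyde group, C5 with O7, at the other. C8 is the carbon next to the aldehyde carbon and bears H8. The product is `OCC1CO1`, with labels `C1[O:1][CH:8]1[CH2:5][OH:7]`, in which O1, C8 and the unlabelled methylene carbon make up a three-membered ring, and C5 now bears a hydroxyl group.

Reading one structure against the other gives the list of changes. H8 moves from C8 to the neighbouring carbon: C8-H8 breaks and C5-H8 forms. H1 moves from one oxygen to the other: O1-H1 breaks and O7-H1 forms. C8-O1 forms and closes the small ring. C5-O7 drops to a single bond. Two hydrogen shifts and one ring closure thus take place in the same step.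

Three questions are open. Where do the atoms stand at the start of the stretch in which the bonds change, and what is the energy there? Do the two hydrogen shifts and the ring closure run side by side, or in sequence? Where on the path does the transition state lie, and how high is it?

Two conventions are needed: by bond order is meant the Wiberg bond order in the IAO basis, and energies are given in electronic energy at B3LYP-D3(BJ)/def2-SVP in the gas phase, unless something else is named, and a barrier is counted from the minimum at the reactant end of the path.

At the reactant end, the things to look at are the two bonds to hydrogen that will break and the three contacts that will become bonds. In the computed path, 1% into the stretch of the path in which the bonds change, the electronic energy at B3LYP-D3(BJ)/def2-SVP in the gas phase stands at 19.6 kcal/mol above the minimum at the reactant end of the path; C5-H8 is 1.73 Å long (bond order 0.06), C8-O1 is 2.25 Å long (0.04), O7-H1 is 1.72 Å long (0.08), C8-H8 is 1.14 Å long (0.85), O1-H1 is 0.97 Å long (0.78).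

The sequence comes next, taken pair by pair. For the carbon-bound hydrogen and the ring closure, along the path C8-O1 lags behind C8-H8. For the two hydrogens, along the path O1-H1 lags behind C8-H8. Within the shift of H8 itself, along the path C8-H8 and C5-H8 change together.

As to the top of the path, the transition state lies at 44% of the stretch of the path in which the bonds change. The calculation finds a 76.5 kcal/mol barrier in electronic energy above the minimum at the reactant end of the path at B3LYP-D3(BJ)/def2-SVP in the gas phase. A single-point energy on the same geometries yields a 79.3 kcal/mol barrier in electronic energy above the minimum at the reactant end of the path at ωB97M-V/def2-TZVP//B3LYP-D3(BJ)/def2-SVP in the gas phase.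

Beyond the top, what remains to be looked at is where H1 stands between the two oxygens and what separates O1 from C8. On the product side, 75% into the stretch of the path in which the bonds change, the electronic energy at B3LYP-D3(BJ)/def2-SVP in the gas phase stands at 51.7 kcal/mol above the minimum at the reactant end of the path; C5-H8 is 1.11 Å long (bond order 0.91), C8-O1 is 1.84 Å long (0.76), O7-H1 is 1.00 Å long (0.73), C8-H8 is 2.10 Å long (0.01), O1-H1 is 1.60 Å long (0.14).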